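On seeing `C[Si](C)(C)Cc1cc[c:7](-[c:9]2[n:3][o:8][c:4](=O)[o:5]2)s1>>C[Si](C)(C)Cc1cc[c:7]([N:3]=[C:9]=[O:5])s1.O=[C:4]=[O:8]`, the opening thought goes to the five-membered ring on C7. That ring holds C9, N3, O8, C4 and O5, and C9 is the ring atom joined to C7 of the thiophene, whose other carbon next to sulfur bears the trimethylsilylmethyl group. C4 carries a further oxygen outside the ring. On the product side, C7 is bonded to N3, N3 and O5 share C9 in a chain of cumulated double bonds, and C4 has left with O8 and its outer oxygen as carbon dioxide. One bond forms, C7-N3, and three break: C7-C9, N3-O8 and C4-O5.

As drawn, from left to right, this step is a loss of carbon dioxide from a dioxazolone to an isocyanate (the Lossen type).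

The forecaster reasoned that the weak N3-O8 bond would open the ring and that N3 would become electron-poor as it lost its oxygen partner. It reasoned that C7 would then shift from C9 to N3 in the same event. The forecaster expected the sulfur beside C7 and the silylmethyl group to help C7 carry a bridging and partly cationic character. Such help should lower the barrier. The forecaster judged that the stretching of N3-O8 and the lost delocalization of the ring would work against that help, and it inferred a barrier from that balance. For the geometry, N3-O8 was expected to be stretched and well on its way to broken at the saddle point. C7-C9 was thought to be only partly loosened, with C7 bridging between C9 and N3. The forecaster argued that bond breaking would be far advanced on one coordinate while migration would only be beginning. It concluded that this mismatch and the large release of energy would put the saddle point roughly midway, central on the path.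

Now to the energies: here the level is ωB97M-V/def2-TZVP//B3LYP-D3(BJ)/def2-SVP in the gas phase, energies are told in electronic energy and a barrier is measured from the reactant at its lowest located minimum, save where something else is named. The balance between the two sides comes out as a -34.2 kcal/mol reaction energy at ωB97M-V/def2-TZVP//B3LYP-D3(BJ)/def2-SVP in the gas phase, in electronic energy, between the separate, relaxed molecules of the two sides. Next comes the climb. Keeping the structures of the saddle point and of the minima on both sides as B3LYP-D3(BJ)/def2-SVP gave them, the barrier in electronic energy above the reactant at its lowest located minimum in the gas phase is 39.9 kcal/mol at B3LYP-D3(BJ)/def2-SVP, 35.9 kcal/mol at B3LYP-D3(BJ)/def2-TZVP, 44.4 kcal/mol at PBE0-D3(BJ)/def2-TZVP, 44.8 kcal/mol at ωB97X-D/def2-TZVP and 43.8 kcal/mol at ωB97M-V/def2-TZVP. The blind forecast of 31.0 kcal/mol for the barrier in electronic energy above the reactant at its lowest located minimum at ωB97M-V/def2-TZVP//B3LYP-D3(BJ)/def2-SVP in the gas phase was 12.8 kcal/mol too low.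

The geometry of the saddle point comes next, beginning with the bond between the thiophene and the ring. The calculation has C7-C9 at 1.44 Å at the reactant end of the path and then C7-C9 at 1.49 Å at the transition state. The forecast of 1.70 Å for C7-C9 was 0.21 Å too long. Within the ring, the optimised structures have N3-O8 at 1.41 Å at the reactant end of the path and then N3-O8 at 1.97 Å at the transition state. The forecast of 1.98 Å for N3-O8 was 0.01 Å too long, which counts as a hit. Of the carbon-oxygen bonds of the ring, the one that breaks appears as C4-O5 at 1.38 Å at the reactant end of the path and then C4-O5 at 1.97 Å at the transition state. The forming bond appears as C7-N3 at 2.09 Å, and then C7-N3 at 1.37 Å at the product end of the path.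

Bond orders add a second measure of how far each change has come, and the charges are IAO charges and the bond orders are of Wiberg's kind, in the IAO basis, at B3LYP-D3(BJ)/def2-SVP. The bond order of N3-O8 at the transition state, 0.33, and that of C4-O5, 0.29, are about the same. The bond order of C7-C9 at the transition state, 0.91, is larger than that of N3-O8, 0.33. The same structure carries a C9-O5 bond order of 1.44 at the transition state and an O8-C4 bond order of 1.63. The charges on the ring oxygens are -0.21 e on O8 at the reactant end of the path and -0.33 e on O8 at the transition state. The other ring oxygen has -0.30 e on O5 at the reactant end of the path and -0.45 e on O5 at the transition state.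

In terms of progress, N3-O8 stands at 66% of its change in bond order, and C4-O5 stands at 70% of its change in bond order. C7-N3 stands at 19% of its change in bond order, and C7-C9 stands at 18% of its change in bond order. Along the path C4-O5 and N3-O8 change together, and along the path C7-C9 lags behind N3-O8. Along the path the bonds change in one stage. The four forming and breaking bonds have made 43% of their change in bond order on average at the transition state. The blind forecast that the transition state would be central holds: the saddle point is central.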